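Start with the drawing: `C1CC([C@@H:5]([C:3]#[CH:1])[O:7][CH:4]=[CH2:9])C1>>C1CC([CH:5]=[C:3]=[CH:1][CH2:9][CH:4]=[O:7])C1`. On the left, C5 is a stereocentre, and it carries one hydrogen and three groups. One group is a cyclobutane ring, a ring of four carbons joined to C5 through one of them. The second is an ethynyl group, made of C3 and C1, with a triple bond between them; C1 is the terminal carbon and bears one hydrogen. The third is the ether oxygen O7, which carries a vinyl group: C4 bears one hydrogen and is double-bonded to C9, a methylene end with two hydrogens.

What stands on the right? The cyclobutane ring still sits on C5, which keeps one hydrogen. C5, C3 and C1 now make up an allene, with double bonds on both sides of C3. C1 bears one hydrogen and is joined to C9, a methylene group that links C1 to C4. C4 is now an aldehyde carbon, and O7 is its oxygen.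

The step drawn here, read from left to right, is a propargyl Claisen-type [3,3]-sigmatropic rearrangement to an allene.

Which bonds are made and broken? One bond forms: C9-C1 joins the methylene end of the vinyl group to the terminal carbon of the alkyne. One bond breaks: O7-C5 is the link between the ether oxygen and the carbon that bears the cyclobutane ring.

What becomes of the bonds between these two? C4-O7 rises to a double bond, and C9-C4 drops to a single bond. On the other side of the oxygen, C5-C3 rises to a double bond, and C3-C1 drops from a triple to a double bond.

How are the reacting atoms linked? In the reactant they run in one chain: C1, C3, C5, O7, C4, C9. The new bond C9-C1 joins the two ends of that chain while O7-C5 in its middle is lost. At the saddle point these reacting atoms form a ring of six atoms.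

What else do the reacting atoms bear? C5 carries the cyclobutane ring, and this is the one carbon group attached to the six reacting atoms. The ring keeps all of its bonds from left to right. C1, C5 and C4 each bear one hydrogen, C9 bears two, and C3 and O7 bear none.

A bond's progress is the share made of its change in Wiberg bond order from end to end of the path; the energies, electronic, in the gas phase, at B3LYP-D3(BJ)/def2-SVP, count from the minimum at the reactant end of the path.

This step's barrier is 25.1 kcal/mol and its reaction energy -23.8 kcal/mol.

The saddle point has C9-C1 at 2.24 Å (bond order 0.31) and O7-C5 at 1.81 Å (bond order 0.50).

The 120 steps of its class, computed alike, have a median of 38% for how far the two forming and breaking bonds have come at the saddle point, and eight of ten lie between 32% and 41%; here it is 38% on the mean: this step lies inside that span.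

Up to a reaction energy of -24.9 kcal/mol, their median, these steps make up the more downhill half, with saddle points at a median of 37%; the other half at 40%: in this class the bonds have come less far at the saddle points of the more downhill steps; this step is of the less downhill half.

Beside two other classes computed alike, from the most downhill on, each with its median reaction energy and the median of how far the bonds have come at its saddle points: a 1,3-dipolar cycloaddition of a diazo compound to an alkyne, 233 steps: -44.0 kcal/mol, 27%; this step's class, 120 steps: -24.9 kcal/mol, 38%; a loss of carbon dioxide from a 1,3,4-oxathiazol-2-one to a nitrile sulfide, 44 steps: +8.6 kcal/mol, 62%.

Within 6 points of the median of this step's class: there lie eight of ten or more of its steps, and so much a next step of the class has to allow for; less far the more downhill that next step is.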